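I look at the drawing first: `CC(=O)[C:1]1=[C:4](C(C)(C)C)[O:8][C:9](=[O:3])[C:7]1=[O:5]>>CC(=O)[C:1]([C:4](C(C)(C)C)=[O:8])=[C:7]=[O:5].[C-:9]#[O+:3]`. An acetyl group sits on C1. A tert-butyl group sits on C4. The ring of the reactant has five members. C7 carries O5 and C9 carries O3, and these two carbonyl carbons are neighbours. O8 links C9 to C4.

As drawn, from left to right, this step is a loss of carbon monoxide from a furan-2,3-dione to an alpha-oxoketene.

Now I commit to the bonds. O8-C9 breaks. C9-C7 breaks. C9 leaves with O3 as carbon monoxide. O8-C4 rises to a double bond. That is the new ketone beside the tert-butyl group. C1-C4 drops to a single bond. C7-C1 rises to a double bond. C7 ends as the ketene carbon that holds O5.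

What about the energies? The forecaster reasoned that the new triple bond of carbon monoxide would be the main payment for the two single bonds lost. It judged the breaking bonds weak for their type. It expected one concerted cleavage of both bonds in a weakened ring. For the reaction energy it expected a slightly uphill result, and it reasoned that the broken bonds would outweigh carbon monoxide and the new ketone carbonyl.

Time for a number. Energies are given in electronic energy at ωB97M-V/def2-TZVP//B3LYP-D3(BJ)/def2-SVP in the gas phase, unless something else is named, and a barrier is counted from the reactant at its lowest located minimum. The calculation gives a 31.7 kcal/mol barrier in electronic energy above the reactant at its lowest located minimum at ωB97M-V/def2-TZVP//B3LYP-D3(BJ)/def2-SVP in the gas phase. The blind forecast of 29.0 kcal/mol for the barrier in electronic energy above the reactant at its lowest located minimum at ωB97M-V/def2-TZVP//B3LYP-D3(BJ)/def2-SVP in the gas phase was 2.7 kcal/mol too low.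

I stay at the same saddle point and change the kind of energy, one kind at a time. Next I write down a 28.8 kcal/mol barrier in electronic energy with zero-point energy above the reactant at its lowest located minimum at ωB97M-V/def2-TZVP//B3LYP-D3(BJ)/def2-SVP in the gas phase. Then comes a 29.6 kcal/mol barrier in enthalpy above the reactant at its lowest located minimum at ωB97M-V/def2-TZVP//B3LYP-D3(BJ)/def2-SVP in the gas phase. Then I reach a 27.7 kcal/mol barrier in free energy (harmonic, 1 atm) above the reactant at its lowest located minimum at ωB97M-V/def2-TZVP//B3LYP-D3(BJ)/def2-SVP in the gas phase.

Grimme's treatment of low modes gives each vibration an entropy between that of a harmonic oscillator and that of a free rotor, closer to the rotor the softer the vibration, and it keeps zero-point energy and enthalpy harmonic. That treatment yields a 28.0 kcal/mol barrier in free energy (low modes after Grimme, 1 atm) above the reactant at its lowest located minimum at ωB97M-V/def2-TZVP//B3LYP-D3(BJ)/def2-SVP in the gas phase. The standard state is the last switch, and I write a 27.7 kcal/mol barrier in free energy (harmonic, 1 M) above the reactant at its lowest located minimum at ωB97M-V/def2-TZVP//B3LYP-D3(BJ)/def2-SVP in the gas phase beside a 28.0 kcal/mol barrier in free energy (low modes after Grimme, 1 M) above the reactant at its lowest located minimum at ωB97M-V/def2-TZVP//B3LYP-D3(BJ)/def2-SVP in the gas phase.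

Now I hold the geometries and change the method. On the geometries optimised at B3LYP-D3(BJ)/def2-SVP, the saddle point's and those of the minima on both sides, the barrier in electronic energy above the reactant at its lowest located minimum in the gas phase comes to 33.2 kcal/mol at B3LYP-D3(BJ)/def2-SVP, 31.7 kcal/mol at B3LYP-D3(BJ)/6-31G(d), 32.2 kcal/mol at M06-2X/def2-TZVP, 36.6 kcal/mol at PBE0-D3(BJ)/def2-TZVP and 31.7 kcal/mol at ωB97M-V/def2-TZVP. I keep the functional and change the basis. Set against B3LYP-D3(BJ)/def2-SVP, B3LYP-D3(BJ)/6-31G(d)//B3LYP-D3(BJ)/def2-SVP lowers the barrier, counted from the reactant at its lowest located minimum, by 1.5 kcal/mol, both in electronic energy in the gas phase. Then I change both. Set against B3LYP-D3(BJ)/def2-SVP, PBE0-D3(BJ)/def2-TZVP//B3LYP-D3(BJ)/def2-SVP raises the barrier, counted from the reactant at its lowest located minimum, by 3.4 kcal/mol, both in electronic energy in the gas phase.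

Where does the step lead? The calculation has a reaction energy of 19.6 kcal/mol in electronic energy between the minima at the two ends of the path at B3LYP-D3(BJ)/def2-SVP in the gas phase. I note a reaction energy of 12.1 kcal/mol in electronic energy between the minima at the two ends of the path at ωB97M-V/def2-TZVP//B3LYP-D3(BJ)/def2-SVP in the gas phase. I also get a reaction energy of 12.4 kcal/mol in electronic energy between the separate, relaxed molecules of the two sides at ωB97M-V/def2-TZVP//B3LYP-D3(BJ)/def2-SVP in the gas phase. The blind forecast of 5.0 kcal/mol for the reaction energy in electronic energy between the separate, relaxed molecules of the two sides at ωB97M-V/def2-TZVP//B3LYP-D3(BJ)/def2-SVP in the gas phase was 7.4 kcal/mol too low.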